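Which way round does this dipole add to this alkene, and what barrier does each way have?

Start with the drawing and leave the energies aside for now. The dipole is `C1CC1[N+:9](=[CH2:4])[O-:5]`. Its middle atom N9 carries a cyclopropyl ring, O5 is bonded to N9 alone, and C4 is a methylene end. The alkene is `C[C:6](C)=[CH:3]C(F)(F)F`. Here C6 carries two methyl groups, while C3 carries one hydrogen and the trifluoromethyl group.

Now look at how the ends can meet. C4 can go to C6 while O5 goes to C3. That puts the trifluoromethyl-bearing carbon at oxygen and gives `C[C:6]1(C)[CH2:4][N:9](C2CC2)[O:5][C@H:3]1C(F)(F)F`. Or C4 can go to C3 while O5 goes to C6. That puts the trifluoromethyl-bearing carbon at carbon and gives `C[C:6]1(C)[O:5][N:9](C2CC2)[CH2:4][C@@H:3]1C(F)(F)F` on the exo path and `C[C:6]1(C)[O:5][N:9](C2CC2)[CH2:4][C@H:3]1C(F)(F)F` on the endo path. These two drawings are mirror images, and each path gives both enantiomers. Whichever pairing you draw, two bonds form and a ring of five atoms closes, C4-N9 drops to a single bond, and so does C6-C3. Each pairing comes in an endo and an exo form, which makes four paths from the same two molecules.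

What would one expect from these structures alone? The forecaster reasoned that O5 should bond best to C6 and that C4 should then bond to C3. It reasoned that the trifluoromethyl group would draw electron density from the alkene and leave C6 as the site for O5 to attack. The forecaster judged that the reverse pairing would be the worst combination because C4 would have to build a quaternary carbon at C6. The forecaster expected that both paths with the trifluoromethyl-bearing carbon at carbon would have barriers below both paths with that carbon at oxygen. The forecaster thought that an endo trifluoromethyl group would repel the cyclopropyl group, so the exo barrier should be the smaller one in each pair.

What follows is electronic energy at ωB97M-V/def2-TZVP on geometries from B3LYP-D3(BJ)/def2-SVP in the gas phase, with each barrier counted from the separated molecules, wherever nothing else is named. As to the sequence of the four barriers, the blind forecast that the barriers would rise in the order the exo trifluoromethyl-bearing carbon at carbon path, the endo trifluoromethyl-bearing carbon at carbon path, the exo trifluoromethyl-bearing carbon at oxygen path and the endo trifluoromethyl-bearing carbon at oxygen path does not hold: in rising order of the barrier in electronic energy above the separated molecules at ωB97M-V/def2-TZVP//B3LYP-D3(BJ)/def2-SVP in the gas phase: the endo trifluoromethyl-bearing carbon at carbon path, 10.0 kcal/mol; the exo trifluoromethyl-bearing carbon at carbon path, 12.7 kcal/mol; the exo trifluoromethyl-bearing carbon at oxygen path, 15.0 kcal/mol; the endo trifluoromethyl-bearing carbon at oxygen path, 18.8 kcal/mol.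

Let us walk along each path to its transition state, one at a time. The bond orders are of Wiberg's kind, in the IAO basis, at B3LYP-D3(BJ)/def2-SVP.

Begin with the pairing of C4 with C6 and O5 with C3, in its endo form. There C4-C6 has covered 46% of the way to its product bond order at the transition state of the endo trifluoromethyl-bearing carbon at oxygen path, and O5-C3 has covered 36% of the way to its product bond order. Taking the two bonds as a pair, the two forming bonds have made 41% of their change in bond order on average, and the transition state of the endo trifluoromethyl-bearing carbon at oxygen path is central.

Now change the pairing, so that C4-C3 and O5-C6 are the bonds that form, and take the exo form. Here C4-C3 has covered 37% of the way to its product bond order at the transition state of the exo trifluoromethyl-bearing carbon at carbon path, and O5-C6 has covered 37% of the way to its product bond order. At the transition state of the exo trifluoromethyl-bearing carbon at carbon path, C4-C3 and O5-C6 are about equally far along, and the transition state of the exo trifluoromethyl-bearing carbon at carbon path is early.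

The endo form of that pairing forms the same two bonds. In this case C4-C3 has covered 43% of the way to its product bond order at the transition state of the endo trifluoromethyl-bearing carbon at carbon path, and O5-C6 has covered 38% of the way to its product bond order. For the pair, the two forming bonds have made 40% of their change in bond order on average, and the transition state of the endo trifluoromethyl-bearing carbon at carbon path is central.

The fourth structure returns to C4-C6 and O5-C3, now in the exo form. At this saddle point C4-C6 has covered 49% of the way to its product bond order at the transition state of the exo trifluoromethyl-bearing carbon at oxygen path, and O5-C3 has covered 36% of the way to its product bond order. As a pair, the two forming bonds have made 42% of their change in bond order on average, and the transition state of the exo trifluoromethyl-bearing carbon at oxygen path is central.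

With all four structures in view, we can set them against each other. Within the pairing that joins C4 to C3, the barrier in electronic energy above the separated molecules at ωB97M-V/def2-TZVP//B3LYP-D3(BJ)/def2-SVP in the gas phase of the endo trifluoromethyl-bearing carbon at carbon path lies 2.7 kcal/mol below that of the exo trifluoromethyl-bearing carbon at carbon path, and the endo trifluoromethyl-bearing carbon at carbon path is favoured over the exo trifluoromethyl-bearing carbon at carbon path, of the paths computed. Across the two pairings, the barrier in electronic energy above the separated molecules at ωB97M-V/def2-TZVP//B3LYP-D3(BJ)/def2-SVP in the gas phase of the exo trifluoromethyl-bearing carbon at oxygen path lies 5.0 kcal/mol above that of the endo trifluoromethyl-bearing carbon at carbon path. The four paths span a range of 8.8 kcal/mol between the lowest and the highest value of the barrier in electronic energy above the separated molecules at ωB97M-V/def2-TZVP//B3LYP-D3(BJ)/def2-SVP in the gas phase in the series.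

You can also look at the barriers from the geometry calculation itself. For the pairing that joins C4 to C3 it gives a barrier on the endo trifluoromethyl-bearing carbon at carbon path of 3.9 kcal/mol in electronic energy above the separated molecules at B3LYP-D3(BJ)/def2-SVP in the gas phase and a barrier on the exo trifluoromethyl-bearing carbon at carbon path of 7.3 kcal/mol in electronic energy above the separated molecules at B3LYP-D3(BJ)/def2-SVP in the gas phase. For the pairing that joins C4 to C6 it gives a barrier on the exo trifluoromethyl-bearing carbon at oxygen path of 9.0 kcal/mol in electronic energy above the separated molecules at B3LYP-D3(BJ)/def2-SVP in the gas phase and a barrier on the endo trifluoromethyl-bearing carbon at oxygen path of 12.5 kcal/mol in electronic energy above the separated molecules at B3LYP-D3(BJ)/def2-SVP in the gas phase.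

How evenly do the two forming bonds share the work at each saddle point? In rising order of the synchronicity at the transition state: the exo trifluoromethyl-bearing carbon at oxygen path, 0.85, and the endo trifluoromethyl-bearing carbon at oxygen path, 0.88, about the same; the endo trifluoromethyl-bearing carbon at carbon path, 0.94; the exo trifluoromethyl-bearing carbon at carbon path, 1.00.

The product rings come next. In rising order of the reaction energy in electronic energy between the separate, relaxed molecules of the two sides at ωB97M-V/def2-TZVP//B3LYP-D3(BJ)/def2-SVP in the gas phase: the endo trifluoromethyl-bearing carbon at carbon path, -36.8 kcal/mol, and the exo trifluoromethyl-bearing carbon at carbon path, -36.8 kcal/mol, about the same; the endo trifluoromethyl-bearing carbon at oxygen path, -33.1 kcal/mol, and the exo trifluoromethyl-bearing carbon at oxygen path, -33.1 kcal/mol, about the same.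

Does the reaction energy go along with the barrier here?

Among the four paths, in every pair that differs in both, the lower barrier in electronic energy above the separated molecules at ωB97M-V/def2-TZVP//B3LYP-D3(BJ)/def2-SVP in the gas phase goes with the lower reaction energy between the separate, relaxed molecules of the two sides; in two further pairs the barrier differs though the reaction energy does not.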